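The bonds to be made and broken are read by following the labels across `COC(=O)[CH:6]=[N+:7]=[N-:5].C/[N:4]=[CH:2]/CC(F)(F)F>>COC(=O)[C@H:6]1[N:7]=[N:5][N:4](C)[C@H:2]1CC(F)(F)F`. As drawn, from left to right, this step is a 1,3-dipolar cycloaddition of a diazo compound to an imine.

Two bonds form, C6-C2 and N5-N4. No bond is drawn as breaking outright, and every atom of both molecules stays in the product. C6-N7 drops to a single bond, and C2-N4 drops to a single bond. The bond between N7 and N5 is drawn double on both sides of the arrow.

The diazo compound is the methyl ester of diazoacetic acid, and its reacting atoms form the chain C6, N7, N5. C6 carries one hydrogen and the carbonyl carbon of the ester group, whose second oxygen bears the methyl group. N7 is the central atom of the chain and carries the formal positive charge. N5 stands at the end of the chain, carries the formal negative charge and has no other neighbour. The imine is uncharged as drawn, and its reacting atoms are C2 and N4. N4 bears a methyl group. C2 bears one hydrogen and a methylene group, which links it to a trifluoromethyl group.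

The end of the chain at C6 thus meets the imine carbon C2, and the end at N5 meets the imine nitrogen N4. The product holds a new five-membered ring of two carbons and three adjacent nitrogens, with no formal charge on any atom. In this ring, C6 keeps the ester group and C2 keeps the trifluoroethyl side chain, and each of these two carbons is drawn as a defined stereocentre.

On geometries from B3LYP-D3(BJ)/def2-SVP throughout: electronic energies in the gas phase, with barriers from the separated molecules. This step's barrier is 28.7 kcal/mol at B3LYP/def2-SVP and 19.8 kcal/mol at B3LYP-D3(BJ)/def2-SVP: it moves by -8.9 kcal/mol. Among the 54 steps of its class computed alike the median move is -8.5 kcal/mol; between -10.2 kcal/mol and -6.6 kcal/mol lie eight of ten: this step lies inside that span. Add the class's median to a barrier at B3LYP/def2-SVP: in eight of ten or more of these steps the sum lay within 1.9 kcal/mol of the barrier at B3LYP-D3(BJ)/def2-SVP; on a next step of the class allow for as much. For this step too the sum came within the allowance: 20.2 kcal/mol, 0.4 kcal/mol from its barrier at B3LYP-D3(BJ)/def2-SVP; taken as it is, the barrier at B3LYP/def2-SVP misses that at B3LYP-D3(BJ)/def2-SVP by 8.9 kcal/mol; this step is one of the 54 steps counted.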